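Notes on one substitution, starting with what the forecaster had to work with: the structures, the bonds that change, the level and the medium, and not one number from the calculation. The step as drawn is `[N-:6]=[N+:4]=[N-:9].CC(C)[CH2:3][S+:8](C)C>>CC(C)[CH2:3][N:6]=[N+:4]=[N-:9].C[S:8]C`.

The step drawn here, read from left to right, is a bimolecular nucleophilic substitution at an onium salt by an anion.

Partner A is `[N-:6]=[N+:4]=[N-:9]`, which bears N4, N6 and N9, and partner B is `CC(C)[CH2:3][S+:8](C)C`, which bears C3 and S8.

Reading the drawing: N6 is an end nitrogen of the azide, with N4 in the middle and N9 at the far end. C3 is the methylene carbon of the isobutyl group, and it is bonded to S8, which also carries two methyl groups. N6-C3 forms and C3-S8 breaks. The left side is a pair of ions, with a formal negative charge overall on the azide and a formal positive charge on sulfur. The right side is two neutral molecules, the organic azide and dimethyl sulfide.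

Now the forecast, kept to its line of thought. The forecaster reasoned that a primary carbon like C3 would take a concerted backside displacement. It reasoned that the branched carbon next to C3 would raise the barrier slightly. Azide, a slim rod, should approach with little demand of its own. Dimethyl sulfide should leave easily because its departure would neutralize a positive charge. The forecaster concluded from these points that the barrier above the complex would sit at one definite figure. The forecaster pictured both changing bonds stretched at the transition state, and it judged that transition state to be central.

Now to the calculation, beginning with the shape of the path. Along the path the bonds change in one stage, and the saddle point on it has a single imaginary frequency of 428i cm-1. Of the stretching of the two forming and breaking bonds in the imaginary mode, N6-C3 makes up 58%.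

Next the lengths, taking the breaking bond to begin with. The optimised structure opens with C3-S8 measuring 1.84 Å at the reactant end of the path. The saddle point has C3-S8 measuring 2.47 Å at the transition state. The forecast of 2.40 Å for C3-S8 is 0.07 Å shorter than the calculated value and counts as a hit.

The new bond ends the path with N6-C3 measuring 1.48 Å at the product end of the path. At the saddle point the calculation has N6-C3 measuring 2.18 Å at the transition state. On N6-C3, the forecast of 2.10 Å for N6-C3 is 0.08 Å shorter than the calculated value and counts as a hit.

Lengths alone leave the bonding open, so on to the electronic description. Here charges are IAO charges and bond orders are Wiberg bond orders in the IAO basis, at B3LYP-D3(BJ)/ma-def2-SVP (with p functions on hydrogen). The saddle point carries a bond order of 0.31 for N6-C3 at the transition state and a bond order of 0.40 for C3-S8. Inside the azide unit it carries a bond order of 1.81 for N6-N4 and a bond order of 2.03 for N4-N9. N6-C3 has covered 32% of the way to its product bond order, and C3-S8 has covered 58% of the way to its product bond order. The two forming and breaking bonds have made 45% of their change in bond order on average. Where the transition state stands on the path: the blind forecast that the transition state would be central holds: the transition state is central.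

What about the electrons moving between the partners? Partner A has given up 0.30 e of charge at the transition state, and partner B has taken up 0.30 e of charge at the transition state. The frontier orbitals involved are the HOMO of partner A at -5.6 eV at B3LYP-D3(BJ)/ma-def2-SVP (with p functions on hydrogen) and the LUMO of partner B at -0.4 eV at B3LYP-D3(BJ)/ma-def2-SVP (with p functions on hydrogen). The gap from the HOMO of partner A to the LUMO of partner B at B3LYP-D3(BJ)/ma-def2-SVP (with p functions on hydrogen), 5.1 eV, is smaller than the gap from the HOMO of partner B to the LUMO of partner A at B3LYP-D3(BJ)/ma-def2-SVP (with p functions on hydrogen), 10.3 eV.

Now the energies: here the level is ωB97M-V/def2-TZVP//B3LYP-D3(BJ)/ma-def2-SVP (with p functions on hydrogen) in a conductor-like polarizable continuum model of acetonitrile, energies are told in electronic energy and a barrier is measured from the complex of the two partners, save where something else is named; the geometries were optimised in that medium too. Splitting the climb by partner comes next. The electronic distortion energy of partner B at B3LYP-D3(BJ)/ma-def2-SVP (with p functions on hydrogen) in a conductor-like polarizable continuum model of acetonitrile, 28.2 kcal/mol, is larger than that of partner A, 0.3 kcal/mol. The 0.3 kcal/mol of electronic energy to distort partner A, the 28.2 kcal/mol of electronic energy to distort partner B and the electronic interaction energy of -11.7 kcal/mol between them add up to the barrier of 16.8 kcal/mol in electronic energy above the separated molecules at B3LYP-D3(BJ)/ma-def2-SVP (with p functions on hydrogen) in a conductor-like polarizable continuum model of acetonitrile.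

For the step as a whole, the calculation has a reaction energy that comes to -11.7 kcal/mol in electronic energy between the minima at the two ends of the path at ωB97M-V/def2-TZVP//B3LYP-D3(BJ)/ma-def2-SVP (with p functions on hydrogen) in a conductor-like polarizable continuum model of acetonitrile. The climb itself comes out as a barrier of 26.7 kcal/mol in electronic energy above the complex of the two partners at ωB97M-V/def2-TZVP//B3LYP-D3(BJ)/ma-def2-SVP (with p functions on hydrogen) in a conductor-like polarizable continuum model of acetonitrile. The blind forecast of 23.0 kcal/mol for the barrier in electronic energy above the complex of the two partners at ωB97M-V/def2-TZVP//B3LYP-D3(BJ)/ma-def2-SVP (with p functions on hydrogen) in a conductor-like polarizable continuum model of acetonitrile lies 3.7 kcal/mol under the calculated value.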